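Look first at what sits on the reacting atoms. In `CCC(=O)[N-:8][N+:6](C)=[CH2:5]` a propanoyl group sits on N8, a methyl group sits on N6, and C5 is a methylene end. N8 carries the formal negative charge and N6 the formal positive one. In `FC(F)(F)C[C:4]#[CH:9]` C9 is the terminal carbon with its one hydrogen, and C4 carries a trifluoroethyl group.

What do these two partners make? The whole change is `CCC(=O)[N-:8][N+:6](C)=[CH2:5].FC(F)(F)C[C:4]#[CH:9]>>CCC(=O)[N:8]1[N:6](C)[CH2:5][CH:9]=[C:4]1CC(F)(F)F`. C5-C9 forms and N8-C4 forms. C5-N6 drops to a single bond, and C9-C4 drops to a double bond. The product holds a five-membered ring.

As drawn, from left to right, this step is a 1,3-dipolar cycloaddition of an azomethine imine to an alkyne.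

How hard should this be? The forecaster reasoned that the propanoyl group would make the dipole somewhat less nucleophilic, but that the unsubstituted methylene end would keep it reactive. The forecaster expected the trifluoroethyl group to lower the empty orbital of the alkyne and help the forward reaction. The forecaster assumed a fairly synchronous transition state. The forecaster expected energy to be released, since two pi bonds would be traded for two new single bonds and the charge separation of the dipole would be quenched.

Now you need a convention. The level is ωB97M-V/def2-TZVP//B3LYP-D3(BJ)/def2-SVP in the gas phase, the energies are given in electronic energy and a barrier is counted from the separated molecules, unless something else is named. So how high is the saddle point? The calculation gives a barrier of 12.2 kcal/mol above the separated molecules, in electronic energy at ωB97M-V/def2-TZVP//B3LYP-D3(BJ)/def2-SVP in the gas phase. The blind forecast of 16.0 kcal/mol for the barrier in electronic energy above the separated molecules at ωB97M-V/def2-TZVP//B3LYP-D3(BJ)/def2-SVP in the gas phase proved 3.8 kcal/mol too high.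

But which barrier do you mean? That depends on the kind of energy you quote. Next comes a barrier of 13.1 kcal/mol above the separated molecules, in electronic energy with zero-point energy at ωB97M-V/def2-TZVP//B3LYP-D3(BJ)/def2-SVP in the gas phase.

The enthalpy of activation is the difference in heat content between the saddle point and the separated molecules, with vibrational and thermal energy included. For this step you get a barrier of 12.8 kcal/mol above the separated molecules, in enthalpy at ωB97M-V/def2-TZVP//B3LYP-D3(BJ)/def2-SVP in the gas phase.

And free energy? Here you find a barrier of 26.1 kcal/mol above the separated molecules, in free energy (harmonic, 1 atm) at ωB97M-V/def2-TZVP//B3LYP-D3(BJ)/def2-SVP in the gas phase. Treat the low modes differently and you reach a barrier of 26.9 kcal/mol above the separated molecules, in free energy (low modes after Grimme, 1 atm) at ωB97M-V/def2-TZVP//B3LYP-D3(BJ)/def2-SVP in the gas phase. Now change the standard state. The harmonic treatment then brings a barrier of 24.2 kcal/mol above the separated molecules, in free energy (harmonic, 1 M) at ωB97M-V/def2-TZVP//B3LYP-D3(BJ)/def2-SVP in the gas phase. The other treatment brings a barrier of 25.0 kcal/mol above the separated molecules, in free energy (low modes after Grimme, 1 M) at ωB97M-V/def2-TZVP//B3LYP-D3(BJ)/def2-SVP in the gas phase.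

What about the method itself? Keeping the structures of the saddle point and of the minima on both sides as B3LYP-D3(BJ)/def2-SVP gave them, the barrier in electronic energy above the separated molecules in the gas phase is 7.0 kcal/mol at B3LYP-D3(BJ)/def2-SVP, 14.1 kcal/mol at B3LYP/6-31G(d), 6.3 kcal/mol at B3LYP-D3(BJ)/6-31G(d), 10.4 kcal/mol at B3LYP-D3(BJ)/def2-TZVP and 12.2 kcal/mol at ωB97M-V/def2-TZVP. Take the level of the geometry as your reference for three comparisons. The first runs like this: from B3LYP-D3(BJ)/def2-SVP to B3LYP-D3(BJ)/def2-TZVP//B3LYP-D3(BJ)/def2-SVP the barrier, counted from the separated molecules, rises by 3.4 kcal/mol; both barriers are in electronic energy in the gas phase. In the second, from B3LYP-D3(BJ)/def2-SVP to B3LYP/6-31G(d)//B3LYP-D3(BJ)/def2-SVP the barrier, counted from the separated molecules, rises by 7.1 kcal/mol; both barriers are in electronic energy in the gas phase. In the third, from B3LYP-D3(BJ)/def2-SVP to B3LYP-D3(BJ)/6-31G(d)//B3LYP-D3(BJ)/def2-SVP the barrier, counted from the separated molecules, moves by 0.7 kcal/mol: the two values count as about the same; both barriers are in electronic energy in the gas phase.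

Where does the step lead? The path ends with a -54.6 kcal/mol reaction energy between the minima at the two ends of the path, in electronic energy at ωB97M-V/def2-TZVP//B3LYP-D3(BJ)/def2-SVP in the gas phase. The geometry's own level shows a -53.5 kcal/mol reaction energy between the minima at the two ends of the path, in electronic energy at B3LYP-D3(BJ)/def2-SVP in the gas phase. The separated partners show a -65.3 kcal/mol reaction energy between the separate, relaxed molecules of the two sides, in electronic energy at ωB97M-V/def2-TZVP//B3LYP-D3(BJ)/def2-SVP in the gas phase. The blind forecast of -52.0 kcal/mol for the reaction energy in electronic energy between the separate, relaxed molecules of the two sides at ωB97M-V/def2-TZVP//B3LYP-D3(BJ)/def2-SVP in the gas phase proved 13.3 kcal/mol too high.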